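`C[Si](C)(C)[N:4]=[N+:3]=[N-:9].N#C[C:6]#[C:8]C#N>>C[Si](C)(C)[n:4]1[n:3][n:9][c:8](C#N)[c:6]1C#N`

`N#Cc1ccc([N:4]=[N+:3]=[N-:9])cc1.N#C[C:6]#[C:8]C#N>>N#Cc1ccc(-[n:4]2[n:3][n:9][c:8](C#N)[c:6]2C#N)cc1`

Read from left to right, both reactions drawn here are of one class: each is a 1,3-dipolar cycloaddition of an azide to an alkyne.

Both reactions share one alkyne and one set of reacting atoms. In the alkyne, C6 and C8 are joined by the triple bond, and each of these two carbons carries one cyano group. The azide is a chain of three nitrogen atoms, N4, N3 and N9, drawn with a formal positive charge on the central N3 and a formal negative charge on the terminal N9. Two new bonds form in each reaction: the bond N4-C6 forms between one end of the azide and one alkyne carbon, and the bond N9-C8 forms between the other end and the other alkyne carbon. No bond breaks as drawn: the two carbons C6 and C8 stay bonded to each other, and N3 stays bonded to N4 and N9. The one group that is changed sits on N4, an atom at which a new bond forms. In the trimethylsilyl member, N4 is bonded to a silicon atom bearing three methyl groups. In the 4-cyanophenyl member, N4 is bonded to a carbon of a benzene ring, and a cyano group stands on the ring carbon para to that position, outside the reacting atoms. Each product is a triazole, a ring of five atoms running N4, N3, N9, C8, C6, with no formal charges as drawn. C6 and C8 each keep their cyano group, and the changed group remains on N4, next to C6.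

Either member's barrier starts from the separated molecules; each structure is the one optimised at B3LYP-D3(BJ)/def2-SVP, whatever the level of its energy; at 1.0 kcal/mol or less a gap counts as too close to call; the barriers are given in electronic energy, in the gas phase.

At B3LYP/def2-SVP the calculation gives 18.8 kcal/mol for the trimethylsilyl member and 21.4 kcal/mol for the 4-cyanophenyl member: the two lie 2.6 kcal/mol apart, and the trimethylsilyl member has the lower barrier.

The trimethylsilyl member's barrier stands at 11.0 kcal/mol and the 4-cyanophenyl member's at 14.3 kcal/mol at B3LYP-D3(BJ)/def2-SVP; the gap is 3.3 kcal/mol, and the lower barrier is the trimethylsilyl member's.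

Between B3LYP/def2-SVP and B3LYP-D3(BJ)/def2-SVP the two barriers move by -7.8 kcal/mol (the trimethylsilyl member) and -7.1 kcal/mol (the 4-cyanophenyl member); with its sign, as the 4-cyanophenyl member's barrier less the trimethylsilyl member's, the gap reads +2.6 kcal/mol and then +3.3 kcal/mol: a move of 0.7 kcal/mol.

For the 510 pairs counted in this class, which 385 reactions make up, the median size of a barrier's move is 6.4 kcal/mol, that of a gap's move 0.6 kcal/mol; 1.4 kcal/mol or less is the move of eight gaps in ten; among the 263 pairs with a called gap at B3LYP/def2-SVP the order is the same at B3LYP-D3(BJ)/def2-SVP for 197, the other way round for 7 and too close to call for 59; this pair is among those counted.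

As for a further pair of this class, the gap at B3LYP/def2-SVP carries over to B3LYP-D3(BJ)/def2-SVP as it is, within 1.4 kcal/mol in eight cases of ten; a barrier by itself moves by 6.4 kcal/mol in the median, at least twice as far as a gap (0.6 kcal/mol); none of these numbers says how accurate either level is.

This pair's gap moves by 0.7 kcal/mol, within the allowance of 1.4 kcal/mol; and the order stands: the lower barrier is the trimethylsilyl member's at B3LYP/def2-SVP and at B3LYP-D3(BJ)/def2-SVP.

How often such an estimate holds was counted on some computed cases of the class; for further cases it may hold less often.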